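How far does the barrier of this step, `[H]/N=[C:4](\[N:2]=[C:8]=O)[CH2:9]O>>N=[C:4]=[N:2][C:8](=O)[CH2:9]O`, move between two kinds of calculation, does the step go with its class, and what do I allow for on a next step of that class?

C9-C8 has to be made and C9-C4 has to be broken: one bond forms and one breaks.

By its class are meant the steps of two public data sets, computed anew, that share its pattern of bonds formed, broken and changed in order between the same elements.

Now let us go through the reactant slowly. It is an open chain with no ring in it. C4 is an imine carbon: it has a double bond to a nitrogen that carries one hydrogen, a single bond to N2 and a single bond to C9. C9 is a methylene carbon bearing a hydroxyl group, which makes the substituent on C4 a hydroxymethyl group. N2 belongs to an isocyanate group: it has a double bond to C8, and C8 has a second double bond, to oxygen. C9 and C8 share no bond in the reactant, and C4 and N2 stand between them.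

Next, the changes. The hydroxymethyl group leaves C4 and ends up on C8, and its hydroxyl group stays as drawn. C4-N2 rises to a double bond, and N2-C8 drops to a single bond. No hydrogen changes its place. At the saddle point the reacting atoms C4, N2, C8 and C9 form a ring of four atoms.

The product is a carbodiimide with an acyl group on N2. C4 now stands between two nitrogens, with a double bond to each, and C8 is a carbonyl carbon that bears the hydroxymethyl group.

On geometries from B3LYP-D3(BJ)/def2-SVP throughout: electronic energies in the gas phase, with barriers from the minimum at the reactant end of the path.

At B3LYP/def2-SVP this step's barrier is 83.2 kcal/mol, at B3LYP-D3(BJ)/def2-SVP 82.5 kcal/mol: a move by -0.7 kcal/mol.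

The class's own record, 135 steps computed alike: a median move of -0.6 kcal/mol, eight of ten from -1.4 kcal/mol to +0.3 kcal/mol: this step lies inside that span.

A next step of this class computed alike: its barrier at B3LYP/def2-SVP plus the class's median, give or take 0.9 kcal/mol, is what to expect at B3LYP-D3(BJ)/def2-SVP: it held in eight of ten or more of these steps.

For this step too the sum came within the allowance: 82.6 kcal/mol, 0.1 kcal/mol from its barrier at B3LYP-D3(BJ)/def2-SVP; taken as it is, the barrier at B3LYP/def2-SVP misses that at B3LYP-D3(BJ)/def2-SVP by 0.7 kcal/mol; this step is itself among the 135 steps counted.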